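Bonds to make, bonds to break, atom by atom: `CO[C:4]([CH:3]=[CH2:1])=[CH2:7].C[C:5](C)=[S:2]>>CO[C:4]1=[CH:3][CH2:1][C:5](C)(C)[S:2][CH2:7]1`. As drawn, from left to right, this step is a hetero-Diels-Alder reaction of a diene with a thiocarbonyl compound. Two new bonds have to be made: C1-C5 and C7-S2. Nothing comes off, and every atom of the two starting molecules ends up in the one product. Three double bonds of the starting materials are given up: C1-C3 drops to a single bond, C4-C7 drops to a single bond, and C5-S2 drops to a single bond. C3-C4, drawn single in the diene, rises to a double bond. The diene `[CH2:1]=[CH:3][C:4](=[CH2:7])OC` is a butadiene chain running C1, C3, C4, C7, with a methylene end at C1 and another at C7. C4 carries a methoxy group, and C3 carries one hydrogen. The partner `C[C:5](C)=[S:2]` is thioacetone: C5 is its thiocarbonyl carbon, S2 its sulfur, and two methyl groups sit on C5. The product `CO[C:4]1=[CH:3][CH2:1][C:5](C)(C)[S:2][CH2:7]1` is a single molecule with a six-membered ring of five carbons and one sulfur, in the order C1, C5, S2, C7, C4, C3. As drawn, C1, the diene end next to C3, bonds to the thiocarbonyl carbon. C7, the end next to the methoxy-bearing C4, bonds to the sulfur. The class is one in which two molecules become one; the two reaction energies told here are taken between the separate, relaxed molecules of the two sides, as the product side's energy less the reactant side's; everything here is at B3LYP-D3(BJ)/def2-SVP in the gas phase, the geometries and harmonic frequencies too; the free energies refer to 298.15 K and to ideal gases at 1 atm each; by the entropy term is meant minus the temperature times the step's change of entropy: plus where entropy falls, minus where it rises. This step has an electronic reaction energy of -37.3 kcal/mol; in free energy it stands at -18.6 kcal/mol: a correction of +18.7 kcal/mol. Two molecules end as one, so free motion has turned into vibration: the entropy term alone comes to +15.5 kcal/mol; the rest of the correction, +3.2 kcal/mol, is zero-point energy and thermal enthalpy. Whatever the class, over 30,148 computed steps in which two molecules become one, the largest with 28 non-hydrogen atoms, the corrections centre on a median of +18.1 kcal/mol, with four in five between +16.0 kcal/mol and +19.8 kcal/mol; so the rule by the count of molecules reads, for a step of no known class: its electronic reaction energy plus 18.1 kcal/mol, with 2.1 kcal/mol as the margin. The margin is too narrow for some kinds of joining, though, whose correction is only about 15 kcal/mol. +17.9 kcal/mol is the median correction of 160 counted steps of this one class; four in five of them lie from +16.9 kcal/mol to +18.9 kcal/mol; this step lies inside that range. The class's own rule puts the reaction energy in free energy of a further step of the class at its electronic reaction energy plus 17.9 kcal/mol, margin 1.0 kcal/mol, which is that range's greatest distance from the median and holds at least four in five of the counted corrections; neither margin says how accurate a reaction energy is at this level: each measures the spread of the correction. On this step the rule by the count of molecules gives -19.2 kcal/mol against -18.6 kcal/mol computed: 0.6 kcal/mol apart, inside the count's margin of 2.1 kcal/mol. By the class's rule the estimate is -37.3 kcal/mol plus 17.9 kcal/mol, or -19.4 kcal/mol: a gap of 0.8 kcal/mol to the computed -18.6 kcal/mol, inside that rule's margin of 1.0 kcal/mol; of the two the rule by the count of molecules lands nearer.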